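`C[C:1](=[O:8])[C@@H:9](c1ccncc1)[SiH3:4]>>C/[C:1]([O:8][SiH3:4])=[CH:9]\c1ccncc1`

`C[C:1](=[O:8])[C@@H:9](c1ccco1)[SiH3:4]>>C/[C:1]([O:8][SiH3:4])=[CH:9]\c1ccco1`

The two reactions shown share their class: either one, taken from left to right as drawn, is a 1,3-shift of a silyl group from carbon to oxygen.

In both reactions the same four atoms carry the change: C1, O8, C9 and Si4. The left-hand side of the 4-pyridyl member and of the 2-furyl member is a ketone in which C1 bears a methyl group and O8, and C9, next to C1, bears a hydrogen atom, the silyl group with its silicon Si4, and a ring. The right-hand side of each is a silyl enol ether. Si4-O8 is the new bond on the right-hand side, and Si4-C9 is lost. C1-O8 drops to a single bond, and C9-C1 rises to a double bond. The one group that is changed is the ring: a 4-pyridyl group in the 4-pyridyl member, a 2-furyl group in the 2-furyl member. The 4-pyridyl group is a six-membered ring with its nitrogen opposite the point of attachment; the 2-furyl group is a five-membered ring with its oxygen next to that point. On both sides of each reaction this group stands directly on C9, an atom whose bonds change.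

Both reaction energies are defined alike: the difference between the reactant and the product, each at its lowest located minimum, with the left-hand side subtracted; only the kind of energy changes; level and medium stay B3LYP-D3(BJ)/def2-SVP and the gas phase; the same structures, optimised at B3LYP-D3(BJ)/def2-SVP, are used for both kinds of energy, and the harmonic frequencies come from that level; reaction energies are ranked with their signs, the more negative being the lower, and not ranked at 1.0 kcal/mol or less apart; in the free energies the temperature is 298.15 K and each molecule is an ideal gas at 1 atm.

Taken in electronic energy, the reaction energy is -8.5 kcal/mol in the 4-pyridyl member's case and -10.3 kcal/mol in the 2-furyl member's; the 2-furyl member's reaction energy is the lower of the two, by 1.8 kcal/mol.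

For the reaction energy in free energy the calculation returns -7.4 kcal/mol for the 4-pyridyl member and -9.7 kcal/mol for the 2-furyl member; the 2-furyl member's reaction energy is the lower of the two, by 2.3 kcal/mol.

Run the 2-furyl member's reaction forwards and the 4-pyridyl member's backwards, on paper: the energy of that exchange is the 2-furyl member's reaction energy less the 4-pyridyl member's.

The 4-pyridyl member's reaction energy shifts by +1.1 kcal/mol between electronic energy and free energy; the 2-furyl member's shifts by +0.6 kcal/mol; the difference reads -1.8 kcal/mol in electronic energy and -2.3 kcal/mol in free energy and so changes by 0.5 kcal/mol.

The count for this class covers 196 pairs built from 185 reactions: a pair's difference changes by a median of 0.6 kcal/mol, against 0.5 kcal/mol for a reaction energy alone, both as sizes; in eight pairs out of ten the change is 1.2 kcal/mol or less; a lower member is named in electronic energy in 145 pairs; in free energy that member stays lower in 136, gives way in none, and the call is too close in 9; this pair was itself counted for the class.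

Given a further pair from this class, no correction is applied: the difference in electronic energy is taken over in free energy, and eight times out of ten that misses by 1.2 kcal/mol or less; the lower member stays the lower in 136 of 145 pairs that can be ranked; for a single reaction energy the median shift, 0.5 kcal/mol, is not above the 0.6 kcal/mol by which a difference changes; what is measured is the change of the kind of energy, not the error of the harmonic treatment.

Carried over unchanged, this pair's difference would be off by 0.5 kcal/mol, within the 1.2 kcal/mol allowed; the 2-furyl member stays the lower member, in electronic energy and in free energy.

How often such an estimate holds was counted on some computed cases of the class; for further cases it may hold less often.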